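`[Pd+:1]<-1(<-[P:4](c2ccccc2)(CC[P:3]1(c1ccccc1)c1ccccc1)c1ccccc1)[CH2:2][CH2:5]c1cc(Nc2nc(-c3ccccc3)nc(C)c2)ccc1C#N`

A: Next to Pd1 sit P3, P4 and the methylene carbon C2. Here is the step: `[Pd+:1]<-1(<-[P:4](c2ccccc2)(CC[P:3]1(c1ccccc1)c1ccccc1)c1ccccc1)[CH2:2][CH2:5]c1cc(Nc2nc(-c3ccccc3)nc(C)c2)ccc1C#N>>[PdH+:1]<-1<-2(<-[CH2:2]=[CH:5]1c1cc(ccc1C#N)Nc1cc(nc(-c3ccccc3)n1)C)<-[P:4](c1ccccc1)(CC[P:3]2(c1ccccc1)c1ccccc1)c1ccccc1`

B: Both geometries and energies rest on a neural network potential, OrbMol v2.

A: Read the rest of the chain for me, beyond C2.

B: C2 is bonded to C5, and C5 carries H5 and a benzene ring. That ring bears a nitrile on the carbon beside the C5 attachment. Across the ring from the nitrile, an amine nitrogen leads to a pyrimidine ring with a phenyl group and a methyl group.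

A: What do the marks on Pd1 tell me?

B: Arrows in the drawing mark ligand atoms that lend electrons to the metal, and arrows from neighbouring carbons stand for one side-on hold.

A: And what kind of step is this?

B: What happens here is the loss of a beta hydrogen from a cationic palladium alkyl to the metal.

A: Which atoms change partners?

B: In the drawing Pd1-H5 forms while C5-H5 breaks; C5 joins Pd1 as part of the bound alkene.

A: What links P3 and P4?

B: In the starting complex Pd1 holds bis(diphenylphosphino)ethane.

A: Does the drawing hide any contact at the start?

B: Though it is not drawn, at the start H5 and C5 are already held by Pd1, an agostic contact.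

A: What charge does the whole complex carry?

B: The whole holds one positive charge, and the counterion was left out.

A: What faces what across Pd1?

B: On Pd1, C2 lies opposite P3 at the start and the former H5 opposite P4 at the end; forms with the ligands rearranged were not examined.

A: Now the shape. Follow the migrating hydrogen first.

B: C5-H5 goes from 1.19 Å at the start to 1.68 Å at the transition state. Pd1-H5 is 1.60 Å in the transition structure and 1.57 Å at the end.

A: What about C5 on the metal?

B: Pd1-C5 is 2.34 Å at the start and 2.26 Å at the transition state.

A: And C2 on the metal?

B: Pd1-C2 passes from 2.03 Å at the start to 2.14 Å at the saddle and to 2.27 Å at the end.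

A: How does the link between C2 and C5 read?

B: At the start C2-C5 is 1.50 Å, at the saddle point 1.41 Å, at the end 1.37 Å.

A: And the phosphorus contacts?

B: At the saddle point Pd1-P4 is 2.32 Å; it is 2.25 Å at the start and 2.36 Å at the end. Pd1-P3 is 2.29 Å in the transition state, against 2.35 Å at the start and 2.24 Å at the end.

A: On to the energies. How were they obtained?

B: OrbMol v2 was fitted to ωB97M-V/def2-TZVPD, and a small network trained at this level on like steps corrected the electronic energies.

A: Is anything left outside them?

B: Electronic energies contain no zero-point energy, and a hydrogen moves in this step.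

A: On what footing do they stand?

B: Barriers count from the starting form, as gas-phase electronic energy.

A: What lies on the path?

B: The path crosses a saddle point 4.2 kcal/mol above the start.

A: How many conformers were followed?

B: The path was traced from one starting conformer.

A: Where does the step finish in energy?

B: The end lies 1.0 kcal/mol above the start.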